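How high is the barrier of the step `CC[C:4]([CH:7]=[CH2:1])=[CH2:3].O=C1NC(=O)[CH:9]=[CH:8]1>>CC[C:4]1=[CH:7][CH2:1][C@H:8]2C(=O)NC(=O)[C@H:9]2[CH2:3]1`, and how does the number depend on its starting point and level?

The answer starts from the structures. In the left-hand molecule, C1 and C3 are methylene ends of the chain C1, C7, C4, C3, and an ethyl group sits on C4. In the partner, C8 and C9 are joined by a double bond in a ring of five atoms, and each carries a carbonyl group of the imide. C1-C8 and C3-C9 form as new bonds. C7-C4 rises to a double bond, while C1-C7, C4-C3 and C8-C9 each drop to a single bond. The transition state is exo.

The step drawn here, read from left to right, is a Diels-Alder reaction.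

The forecaster reasoned that the ethyl group would be a weak donor and would raise the reactivity slightly. It also reasoned that the two carbonyl groups would withdraw electrons strongly from C8 and C9 and make the addition easy. The forecaster judged the barrier from this pairing of partners. It reasoned that two pi bonds would become two sigma bonds, so the step should be exothermic.

What follows is electronic energy at ωB97M-V/def2-TZVP on geometries from B3LYP-D3(BJ)/def2-SVP in the gas phase wherever nothing else is named, with each barrier counted from the separated molecules. The calculation gives a barrier of 14.7 kcal/mol in electronic energy above the separated molecules at ωB97M-V/def2-TZVP//B3LYP-D3(BJ)/def2-SVP in the gas phase. The blind forecast of 15.0 kcal/mol for the barrier in electronic energy above the separated molecules at ωB97M-V/def2-TZVP//B3LYP-D3(BJ)/def2-SVP in the gas phase lies 0.3 kcal/mol over the calculated value and counts as a hit.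

Two partners offer two starting points for the count. On the second count the step needs a barrier of 16.8 kcal/mol in electronic energy above the complex of the two partners at ωB97M-V/def2-TZVP//B3LYP-D3(BJ)/def2-SVP in the gas phase. The gap between the two starting points can also be read at the level of the geometries. Counted from the complex of the two partners the barrier in electronic energy at B3LYP-D3(BJ)/def2-SVP in the gas phase is 3.6 kcal/mol higher than counted from the separated molecules. The depth of the complex is no sharp number here: in a double-zeta basis close partners borrow each other's basis functions, and that lowers both the complex and the transition state by a few kcal/mol against the separated molecules.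

The next question is what the level does while the geometries stay as they are. With the saddle point and the minima on both sides kept as optimised at B3LYP-D3(BJ)/def2-SVP, the barrier in electronic energy above the separated molecules in the gas phase comes to 7.9 kcal/mol at B3LYP-D3(BJ)/def2-SVP, 17.5 kcal/mol at B3LYP/6-31G(d), 7.2 kcal/mol at B3LYP-D3(BJ)/6-31G(d), 11.0 kcal/mol at B3LYP-D3(BJ)/def2-TZVP and 14.7 kcal/mol at ωB97M-V/def2-TZVP. Three of these entries can be read as shifts. Set against B3LYP-D3(BJ)/def2-SVP, B3LYP/6-31G(d)//B3LYP-D3(BJ)/def2-SVP raises the barrier, counted from the separated molecules, by 9.6 kcal/mol, both in electronic energy in the gas phase. Next, set against B3LYP-D3(BJ)/def2-SVP, B3LYP-D3(BJ)/6-31G(d)//B3LYP-D3(BJ)/def2-SVP moves the barrier, counted from the separated molecules, by 0.7 kcal/mol, which counts as about the same, both in electronic energy in the gas phase. Last, set against B3LYP-D3(BJ)/def2-SVP, B3LYP-D3(BJ)/def2-TZVP//B3LYP-D3(BJ)/def2-SVP raises the barrier, counted from the separated molecules, by 3.1 kcal/mol, both in electronic energy in the gas phase.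

The step leads to a ring of six atoms fused to the imide ring, with the ethyl group still on C4. The step comes out with a reaction energy of -47.6 kcal/mol in electronic energy between the minima at the two ends of the path at ωB97M-V/def2-TZVP//B3LYP-D3(BJ)/def2-SVP in the gas phase. Beside it stands a reaction energy of -45.6 kcal/mol in electronic energy between the minima at the two ends of the path at B3LYP-D3(BJ)/def2-SVP in the gas phase. A further figure is a reaction energy of -49.8 kcal/mol in electronic energy between the separate, relaxed molecules of the two sides at ωB97M-V/def2-TZVP//B3LYP-D3(BJ)/def2-SVP in the gas phase. The blind forecast of -38.0 kcal/mol for the reaction energy in electronic energy between the separate, relaxed molecules of the two sides at ωB97M-V/def2-TZVP//B3LYP-D3(BJ)/def2-SVP in the gas phase lies 11.8 kcal/mol over the calculated value.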